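Start with the bonds in `Clc1cccc(-c2ccc[c:2]([N:3]=[N+:4]=[N-:9])[n:8]2)c1>>Clc1cccc(-c2ccc[c:2]3[n:3][n:4][n:9][n:8]23)c1`: what has to be made, and what has to be broken? One bond has to be made, N8-N9, between the end atom of the azide group and the nitrogen of the six-membered ring. None has to be broken. C2-N3 and N4-N9 are present on both sides, and only their orders change: the order of C2-N3 goes up, that of N4-N9 goes down.

Now look at how the atoms are connected. N8 is bonded to C2, C2 carries the chain N3, N4, N9, and so N8-N9 joins the end of that chain to the ring. The product has a five-membered ring fused to the six-membered one. The chlorophenyl group is attached to the other carbon next to N8, and its bonds stay as drawn.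

The step drawn here, read from left to right, is an azide-tetrazole ring closure.

So what do you want to know? How high is the barrier, and what does the phrase "the barrier" stand for, given that one saddle point can be quoted as several numbers? Does the number move when the same geometries are taken to other levels? And where does the step end, relative to the azide it started from?

You need a convention now: energies are given in electronic energy at ωB97M-V/def2-TZVP//B3LYP-D3(BJ)/def2-SVP in the gas phase, unless something else is named, and a barrier is counted from the reactant at its lowest located minimum.

How high, then? In the calculation, this step has a barrier in electronic energy above the reactant at its lowest located minimum at ωB97M-V/def2-TZVP//B3LYP-D3(BJ)/def2-SVP in the gas phase that comes to 19.9 kcal/mol.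

Is that the only number for this saddle point? Keep the geometries and change the level. Side by side, on the geometries optimised at B3LYP-D3(BJ)/def2-SVP, the saddle point's and those of the minima on both sides, the barrier in electronic energy above the reactant at its lowest located minimum in the gas phase comes to 20.9 kcal/mol at B3LYP-D3(BJ)/def2-SVP, 17.6 kcal/mol at B3LYP-D3(BJ)/6-31G(d), 21.2 kcal/mol at PBE0-D3(BJ)/def2-SVP, 20.7 kcal/mol at ωB97X-D/6-311+G(d,p) and 19.9 kcal/mol at ωB97M-V/def2-TZVP.

Now compare them with the level that produced the geometries. Going from B3LYP-D3(BJ)/def2-SVP to B3LYP-D3(BJ)/6-31G(d)//B3LYP-D3(BJ)/def2-SVP, in electronic energy in the gas phase, lowers the barrier, counted from the reactant at its lowest located minimum, by 3.3 kcal/mol. What about the next one? Going from B3LYP-D3(BJ)/def2-SVP to PBE0-D3(BJ)/def2-SVP//B3LYP-D3(BJ)/def2-SVP, in electronic energy in the gas phase, moves the barrier, counted from the reactant at its lowest located minimum, by 0.3 kcal/mol, which counts as about the same. And the remaining comparison? Going from B3LYP-D3(BJ)/def2-SVP to ωB97X-D/6-311+G(d,p)//B3LYP-D3(BJ)/def2-SVP, in electronic energy in the gas phase, moves the barrier, counted from the reactant at its lowest located minimum, by 0.2 kcal/mol, which counts as about the same.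

Where does the step lead, then? The closure shows a reaction energy of 3.5 kcal/mol in electronic energy between the minima at the two ends of the path at B3LYP-D3(BJ)/def2-SVP in the gas phase. The step has a reaction energy of -2.5 kcal/mol in electronic energy between the minima at the two ends of the path at ωB97M-V/def2-TZVP//B3LYP-D3(BJ)/def2-SVP in the gas phase.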